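Let us put the step on the board: `CC[N+:3](=[CH2:7])[O-:8].FC(F)(F)[CH:5]=[CH2:9]>>CC[N:3]1[CH2:7][C@@H:5](C(F)(F)F)[CH2:9][O:8]1`. We start with the groups on the reacting atoms. In `[CH2:7]=[N+:3]([O-:8])CC` an ethyl group sits on N3, and N3 carries the formal positive charge. N3 is also bonded to O8, which carries the formal negative charge, and to C7, a methylene end. In `[CH2:9]=[CH:5]C(F)(F)F` the trifluoromethyl group sits on C5, and its neighbour C9 is a methylene end.

As drawn, from left to right, this step is a 1,3-dipolar cycloaddition of a nitrone to an alkene.

Two bonds form, C7-C5 and O8-C9. C7-N3 drops to a single bond, and so does C5-C9. The drawn product, `CC[N:3]1[CH2:7][C@@H:5](C(F)(F)F)[CH2:9][O:8]1`, has a ring of five atoms: N3, C7, C5, C9 and O8. The transition state is exo, and its reacting atoms form a ring of five atoms.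

The saddle point and the minima on both sides were optimised at B3LYP-D3(BJ)/def2-SVP in gas phase. Every other level we take up is a single point on those geometries. So the open questions are these. How high is the barrier at the geometry's own level, and what is the reaction energy there? What does each other level give for those two quantities, and how large is the shift in the barrier?

Unless something else is named, an energy here is an electronic energy at B3LYP-D3(BJ)/def2-SVP in the gas phase and a barrier is counted from the separated molecules. For the climb to the saddle point, the calculation gives a barrier of 4.5 kcal/mol at B3LYP-D3(BJ)/def2-SVP in the gas phase, in electronic energy, above the separated molecules. Beside it on the board we write a -33.6 kcal/mol reaction energy at B3LYP-D3(BJ)/def2-SVP in the gas phase, in electronic energy, between the separate, relaxed molecules of the two sides.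

We now take the levels one functional after another, and we begin with the name that the geometry's level already carries. Next on the board stands a barrier of 10.8 kcal/mol at B3LYP/6-31G(d)//B3LYP-D3(BJ)/def2-SVP in the gas phase, in electronic energy, above the separated molecules. Its companion for the whole step is a -29.4 kcal/mol reaction energy at B3LYP/6-31G(d)//B3LYP-D3(BJ)/def2-SVP in the gas phase, in electronic energy, between the separate, relaxed molecules of the two sides. In electronic energy in the gas phase, the change from B3LYP-D3(BJ)/def2-SVP to B3LYP/6-31G(d)//B3LYP-D3(BJ)/def2-SVP raises the barrier, counted from the separated molecules, by 6.3 kcal/mol.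

What do we get when the optimisation's functional is paired with the other Karlsruhe-style basis set on our list? The answer is the next entry, a barrier of 9.8 kcal/mol at B3LYP-D3(BJ)/def2-TZVP//B3LYP-D3(BJ)/def2-SVP in the gas phase, in electronic energy, above the separated molecules. We add a -25.5 kcal/mol reaction energy at B3LYP-D3(BJ)/def2-TZVP//B3LYP-D3(BJ)/def2-SVP in the gas phase, in electronic energy, between the separate, relaxed molecules of the two sides. In electronic energy in the gas phase, the change from B3LYP-D3(BJ)/def2-SVP to B3LYP-D3(BJ)/def2-TZVP//B3LYP-D3(BJ)/def2-SVP raises the barrier, counted from the separated molecules, by 5.3 kcal/mol.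

Now we change the functional and keep the basis set of the optimisation. On the same geometries we write down a barrier of 3.1 kcal/mol at PBE0-D3(BJ)/def2-SVP//B3LYP-D3(BJ)/def2-SVP in the gas phase, in electronic energy, above the separated molecules. For the whole step we note a -41.0 kcal/mol reaction energy at PBE0-D3(BJ)/def2-SVP//B3LYP-D3(BJ)/def2-SVP in the gas phase, in electronic energy, between the separate, relaxed molecules of the two sides. In electronic energy in the gas phase, the change from B3LYP-D3(BJ)/def2-SVP to PBE0-D3(BJ)/def2-SVP//B3LYP-D3(BJ)/def2-SVP lowers the barrier, counted from the separated molecules, by 1.4 kcal/mol.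

What about that same functional with the other basis set? Here we write down a barrier of 7.5 kcal/mol at PBE0-D3(BJ)/def2-TZVP//B3LYP-D3(BJ)/def2-SVP in the gas phase, in electronic energy, above the separated molecules. The entry beside it is a -35.1 kcal/mol reaction energy at PBE0-D3(BJ)/def2-TZVP//B3LYP-D3(BJ)/def2-SVP in the gas phase, in electronic energy, between the separate, relaxed molecules of the two sides. In electronic energy in the gas phase, the change from B3LYP-D3(BJ)/def2-SVP to PBE0-D3(BJ)/def2-TZVP//B3LYP-D3(BJ)/def2-SVP raises the barrier, counted from the separated molecules, by 3.0 kcal/mol.

One level remains on our list, and it brings a third functional. On those same geometries it comes to a barrier of 11.5 kcal/mol at ωB97X-D/def2-TZVP//B3LYP-D3(BJ)/def2-SVP in the gas phase, in electronic energy, above the separated molecules. For the two sides of the step we note a -33.3 kcal/mol reaction energy at ωB97X-D/def2-TZVP//B3LYP-D3(BJ)/def2-SVP in the gas phase, in electronic energy, between the separate, relaxed molecules of the two sides. In electronic energy in the gas phase, the change from B3LYP-D3(BJ)/def2-SVP to ωB97X-D/def2-TZVP//B3LYP-D3(BJ)/def2-SVP raises the barrier, counted from the separated molecules, by 7.0 kcal/mol.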